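Problem. Formaldehyde meets an allenyl amine in the reaction `[O:3]=[CH2:7].C=[C:4]=[CH:5][CH2:6]N>>C=[C:4]([CH2:7][OH:3])/[CH:5]=[CH:6]\N`. How high is the barrier, and how long are C7-C4, O3-H6 and C6-H6 at the transition state? The energies are electronic energies at B3LYP-D3/TZVP in the gas phase, each side as the set optimised it, each molecule on its own: the energies and the saddle point come from the RGD1 data set, which assigned the saddle point to this reaction with a trained classifier and reports no path followed from it at a DFT level. Ours are the bond orders (Wiberg, IAO basis) and the IAO charges, at B3LYP-D3(BJ)/def2-SVP on the set's geometries.

What has to be known at the start is which bonds change. The drawn structures say it: C7-C4 forms, O3-H6 forms, and C6-H6 breaks. C4-C5 drops to a single bond, C5-C6 rises to a double bond, and C7-O3 drops to a single bond. The reacting atoms C7, C4, C5, C6, H6 and O3 make a ring of six atoms at the transition state.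

What would one say about the height without a computer? The forecaster reasoned that the amino group on C6 should weaken the bond to H6. It thought that bonding at the central allene carbon should release energy. It also expected a conjugated product to make the step more exothermic and the barrier lower. Against this, the forecaster judged that the central carbon would not be an especially good nucleophile. For the geometry, the forecaster pictured a carbon-carbon contact drawn close, and it expected H6 to sit nearer to C6 than to O3.

Now the height itself. The calculation finds a barrier above the separate reactants that comes to 25.6 kcal/mol. The blind forecast of 20.0 kcal/mol for the barrier lies 5.6 kcal/mol under the calculated value.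

What lies on the product side? There the result is a reaction energy that comes to -36.7 kcal/mol. The back reaction faces a reverse barrier above the product that comes to 62.3 kcal/mol.

Where do the three atoms pairs stand at the saddle point? The optimised structure has C7-C4 at 2.03 Å and O3-H6 at 1.35 Å and C6-H6 at 1.27 Å at the transition state. On the carbon-carbon distance: the forecast of 1.85 Å for C7-C4 is 0.18 Å shorter than the calculated value. As for the hydrogen and its new partner, the forecast of 1.45 Å for O3-H6 is 0.10 Å longer than the calculated value and counts as a hit.

How far has each bond changed in bond order? C7-C4 stands at 46% of its change in bond order, O3-H6 stands at 39% of its change in bond order, and C6-H6 stands at 44% of its change in bond order. The saddle point is central.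

Answer: a barrier of 25.6 kcal/mol above the separate reactants at B3LYP-D3/TZVP; C7-C4 at 2.03 Å and O3-H6 at 1.35 Å and C6-H6 at 1.27 Å at the transition state.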